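`CC(=O)O/[CH:6]=[CH:9]\[O:7][CH2:4][C:2]#[CH:5]`

Start with the drawing. The ester group sits through its oxygen on C6, one end of a carbon-carbon double bond. The other end, C9, carries O7, and O7 is tied through the methylene carbon C4 to the alkyne carbons C2 and C5, with C5 at the terminal end. The step as drawn is `CC(=O)O/[CH:6]=[CH:9]\[O:7][CH2:4][C:2]#[CH:5]>>CC(=O)O[C@H:6]([CH:5]=[C:2]=[CH2:4])[CH:9]=[O:7]`. The step drawn here, read from left to right, is a propargyl Claisen-type [3,3]-sigmatropic rearrangement to an allene. C6-C5 forms and O7-C4 breaks. C9-O7 rises to a double bond, C6-C9 drops to a single bond, and C4-C2 gains double-bond character. C5, C2 and C4 make up the allene of the product, and the reacting atoms form a ring of six atoms at the transition state.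

The forecaster reasoned that the ester group would have to ride through that ring at some cost. The forecaster argued that bending the linear alkyne should cost energy as well. The forecaster concluded that the barrier should lie above that of a plain parent rearrangement. For the overall energy, the forecaster reasoned that trading a carbon-oxygen single bond and a carbon-carbon double bond for a carbon-oxygen double bond and a carbon-carbon single bond should pay strongly. The forecaster expected the change from alkyne to allene and the lost vinyl ester conjugation at C6 to trim that gain.

Before any height is quoted, note that unless something else is named, an energy here is an electronic energy at ωB97M-V/def2-TZVP on geometries from B3LYP-D3(BJ)/def2-SVP in the gas phase, and a barrier is counted from the reactant at its lowest located minimum. The climb to the saddle point comes out as a barrier in electronic energy above the reactant at its lowest located minimum at ωB97M-V/def2-TZVP//B3LYP-D3(BJ)/def2-SVP in the gas phase that comes to 30.7 kcal/mol. The blind forecast of 30.0 kcal/mol for the barrier in electronic energy above the reactant at its lowest located minimum at ωB97M-V/def2-TZVP//B3LYP-D3(BJ)/def2-SVP in the gas phase came out 0.7 kcal/mol too low, which counts as a hit.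

A chemist planning a reaction thinks in other kinds of energy, and the same saddle point can be read in each of them. The first step away from the bare figure brings a barrier in electronic energy with zero-point energy above the reactant at its lowest located minimum at ωB97M-V/def2-TZVP//B3LYP-D3(BJ)/def2-SVP in the gas phase that comes to 28.5 kcal/mol. The next kind gives a barrier in enthalpy above the reactant at its lowest located minimum at ωB97M-V/def2-TZVP//B3LYP-D3(BJ)/def2-SVP in the gas phase that comes to 28.2 kcal/mol. The figure of activation that goes into a rate equation is the work it takes, at fixed temperature and pressure, to bring the starting material up to the transition state. The calculation has a barrier in free energy (harmonic, 1 atm) above the reactant at its lowest located minimum at ωB97M-V/def2-TZVP//B3LYP-D3(BJ)/def2-SVP in the gas phase that comes to 29.4 kcal/mol. Changing the standard state brings a barrier in free energy (harmonic, 1 M) above the reactant at its lowest located minimum at ωB97M-V/def2-TZVP//B3LYP-D3(BJ)/def2-SVP in the gas phase that comes to 29.4 kcal/mol. Treating the low modes differently yields a barrier in free energy (low modes after Grimme, 1 atm) above the reactant at its lowest located minimum at ωB97M-V/def2-TZVP//B3LYP-D3(BJ)/def2-SVP in the gas phase that comes to 29.1 kcal/mol. With both changes in place, the figure is a barrier in free energy (low modes after Grimme, 1 M) above the reactant at its lowest located minimum at ωB97M-V/def2-TZVP//B3LYP-D3(BJ)/def2-SVP in the gas phase that comes to 29.1 kcal/mol.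

Where does the count begin? The path has its own end as a starting point, and that count yields a barrier in electronic energy above the minimum at the reactant end of the path at ωB97M-V/def2-TZVP//B3LYP-D3(BJ)/def2-SVP in the gas phase that comes to 30.7 kcal/mol.

Now to where the step leads. The path ends with a -23.3 kcal/mol reaction energy in electronic energy between the minima at the two ends of the path at ωB97M-V/def2-TZVP//B3LYP-D3(BJ)/def2-SVP in the gas phase. This step also carries a -22.5 kcal/mol reaction energy in electronic energy between the minima at the two ends of the path at B3LYP-D3(BJ)/def2-SVP in the gas phase. The calculation further has a -25.3 kcal/mol reaction energy in electronic energy between the separate, relaxed molecules of the two sides at ωB97M-V/def2-TZVP//B3LYP-D3(BJ)/def2-SVP in the gas phase. The blind forecast of -14.0 kcal/mol for the reaction energy in electronic energy between the separate, relaxed molecules of the two sides at ωB97M-V/def2-TZVP//B3LYP-D3(BJ)/def2-SVP in the gas phase came out 11.3 kcal/mol too high.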